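`CC(=O)OC[c:4]1[n:3][n:5][n:2](C)[n:7]1`

Look at two bonds, C4-N3 and N2-N5, as you read the reaction: `CC(=O)OC[c:4]1[n:3][n:5][n:2](C)[n:7]1>>CC(=O)OC[C:4]#[N+:7][N-:2]C.[N:3]#[N:5]`. As drawn, from left to right, this step is a loss of dinitrogen from a 2,5-disubstituted tetrazole to a nitrile imine.

What do you have on the left? A five-membered ring of one carbon and four nitrogens. Go round it: C4 is bonded to N3 and N7, N3 to N5, N5 to N2, and N2 back to N7. N2 carries a methyl group. C4 carries the side chain, a methylene group linked through oxygen to the acetyl end of the ester.

Now cut C4-N3 and N2-N5 in your mind. What is left? Two parts: N3 and N5 on one side, and C4, N7 and N2 on the other, with both substituents still in place. Which atoms should you watch? The two that carry substituents, N2 and C4, each give up a ring neighbour. Notice that N3 and N5 stay bonded to each other on both sides of the arrow, and on the left they have only ring atoms as neighbours.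

And the right side as drawn? C4 and N7 share a triple bond, N7 carries the positive charge, N2 carries the negative charge, and N3 and N5 share a triple bond of their own. Nothing in the drawing joins two atoms that were apart on the left.

You need two conventions for what comes next. The level is B3LYP-D3(BJ)/def2-SVP in the gas phase and the energies are given in electronic energy, unless something else is named; a barrier is counted from the minimum at the reactant end of the path. By bond order is meant the Wiberg bond order in the IAO basis, by charge the IAO charge. The path has a single stage.

Walk the path now, with your eye on N2-N5 and C4-N3: at 24% of the stretch of the path in which the bonds change the electronic energy at B3LYP-D3(BJ)/def2-SVP in the gas phase is 27.8 kcal/mol above the minimum at the reactant end of the path, with C4-N3 at 1.39 Å (bond order 1.18), N2-N5 at 1.78 Å (0.79). N7 is bonded to C4 and to N2 on both sides of the drawn reaction.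

Where on the way does the transition state lie? The transition state comes at 60% of the stretch of the path in which the bonds change. How far have the bond changes come there? Judged by how far the bond changes have come at the transition state, 69% on average (under 40% early, over 60% late), the transition state is late; the per cent of the stretch says where it lies on the way, which is another measure. And what do C4-N3 and N2-N5 look like at that point? At 60% of the stretch of the path in which the bonds change the electronic energy at B3LYP-D3(BJ)/def2-SVP in the gas phase is 44.4 kcal/mol above the minimum at the reactant end of the path, with C4-N3 at 1.81 Å (bond order 0.52), N2-N5 at 2.17 Å (0.32). How high is the climb, then? The calculation gives a barrier in electronic energy above the minimum at the reactant end of the path at B3LYP-D3(BJ)/def2-SVP in the gas phase that comes to 44.4 kcal/mol. Right beside it stands a barrier in electronic energy above the minimum at the reactant end of the path at ωB97M-V/def2-TZVP//B3LYP-D3(BJ)/def2-SVP in the gas phase that comes to 51.3 kcal/mol.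

Keep going, and read C4-N3 and N2-N5 again: at 75% of the stretch of the path in which the bonds change the electronic energy at B3LYP-D3(BJ)/def2-SVP in the gas phase is 40.8 kcal/mol above the minimum at the reactant end of the path, with C4-N3 at 2.06 Å (bond order 0.25), N2-N5 at 2.28 Å (0.19). At 75% of that stretch the path is not yet at its end: the energy there lies 16.9 kcal/mol above the minimum at the product end of the path. For the whole step, you have a 23.9 kcal/mol reaction energy in electronic energy between the minima at the two ends of the path at B3LYP-D3(BJ)/def2-SVP in the gas phase.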